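`CCn1c[c:5]([NH:4][C:2]([c:3]2ccc(Cn3nc(C)cc3C)s2)=[O:6])c(C(N)=O)n1` is compound P. Start at its far end, on the pyrazole ring with its pair of methyl groups, and walk inward with me. A methylene bridge leads from a ring nitrogen to a thiophene, and the thiophene carbon C3 carries the carbonyl carbon C2, with O6 on it. From C2 you step to N4, which holds H4 and also C5 of a second pyrazole. That ring wears an ethyl group on nitrogen and a primary carboxamide on the carbon beside C5. The step, each time, is a rotation around the bond from carbon to nitrogen of an N-aryl amide. What trades places as it turns? C5 and H4 of compound P trade places: C5 is on the side of O6 before the turn, H4 after the turn. Both geometries and energies were computed with OrbMol v2, a neural network potential. What happens to the axis itself? C2-N4 of compound P reads 1.44 Å at the saddle, against 1.36 Å before the turn and 1.37 Å after the turn. Does anything else move? C5-N4 of compound P turns as well on the way. A turn about C2-C3 of compound P comes with the motion.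

Now look at `Cc1c(O)ccc2c(OS(=O)(c3ccc4cccnc4c3)=[O:7])[c:11]([NH:12][C:8](c3ccc4c(c3)CCC(C)(C)O4)=[O:9])c(=O)oc12`, which is compound Q. Its core is a coumarin with a hydroxy group and a methyl group on the benzene ring. In the lactone ring, C11 holds N12, and the carbon beside C11 holds an oxygen leading to a sulfonyl sulfur, which bears O7 and a quinoline. N12 holds H12 and the carbonyl carbon C8, with O9, and C8 is joined to the aromatic ring of a dimethylchroman. Which atoms swap here? Before the turn C11 of compound Q stands on the side of O9, and after the turn H12 does. And the axis? At the saddle point C8-N12 of compound Q comes to 1.46 Å; it is 1.38 Å before the turn and 1.39 Å after the turn. Where does H12 stand relative to the sulfonyl oxygen? At the transition state the distance H12···O7 of compound Q comes to 2.7 Å; it is 2.1 Å before the turn and 3.2 Å after the turn. A turn about C11-N12 of compound Q comes with the motion. OrbMol v2 stands in for ωB97M-V/def2-TZVPD.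

Last comes `COc1cc[c:16]([NH:18][C:17]([C:14](c2c[nH]c3cc(Cl)ccc23)=[O:15])=[O:19])cc1`, compound R. At one end a methoxy group sits on a benzene ring, across from C16, and C16 is bonded to N18. N18 holds H18 and the carbonyl carbon C17, with O19. C17 is bonded to a second carbonyl carbon, C14, with O15, and C14 carries a chloroindole. Who swaps this time? The side of O19 of compound R is held by C16 before the turn and by H18 after the turn. What does the axis do? C17-N18 of compound R moves from 1.35 Å through 1.43 Å in the transition structure to 1.35 Å. Does the neighbouring carbonyl feel the turn? H18···O15 of compound R reads 3.6 Å in the transition state, against 2.1 Å before the turn and 3.9 Å after the turn. C16-N18 of compound R turns as well on the way. The group joined through C17-C14 of compound R turns as well.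

How do the barriers rank, and which turn costs you the most? Barriers count from the starting minimum, in gas-phase electronic energy. You read a barrier of 18.2 kcal/mol for compound P and a barrier of 10.7 kcal/mol for compound Q. Beside them stands a saddle point 24.9 kcal/mol above the start for compound R. A single starting conformer stands behind each barrier. The end of compound P lies 8.7 kcal/mol above the start. Where does that leave the order? Ranked by rising barrier: compound Q, compound P, compound R. The end of compound Q lies 2.2 kcal/mol above the start. The molecules differ in more than the groups beside the axis. The second minimum of compound R sits 7.1 kcal/mol above the first. One way over the top was found in each molecule, and more may exist.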